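`COC[C:6](COC)=[S+:3][O-:4].C[C:2]#[CH:9]`

Which bonds does this step make, and how far apart do its two reaction energies lie?

Begin at the reacting atoms: two methoxymethyl groups sit on C6, a methyl group sits on C2, and one hydrogen sits on C9, as the drawing of the step shows: `COC[C:6](COC)=[S+:3][O-:4].C[C:2]#[CH:9]>>COC[C:6]1(COC)[S:3][O:4][CH:9]=[C:2]1C`. The step drawn here, read from left to right, is a 1,3-dipolar cycloaddition of a sulfine (a thiocarbonyl oxide) to an alkyne.

One reactant, `COC[C:6](COC)=[S+:3][O-:4]`, is the sulfine. In it, C6 is double-bonded to S3, S3 bears a formal positive charge, and the terminal O4 bears a formal negative charge. The other reactant, `[CH:9]#[C:2]C`, is a terminal alkyne, with C2 and C9 joined by its triple bond. The product side holds one molecule, `COC[C:6]1(COC)[S:3][O:4][CH:9]=[C:2]1C`, with a five-membered ring made up of C6, S3, O4, C9 and C2. Two bonds form. C6-C2 joins the sulfine carbon to the alkyne carbon bearing the methyl group, and O4-C9 joins the oxygen to the alkyne carbon bearing the hydrogen. C6-S3 drops to a single bond, and C2-C9 is drawn as a double bond on the product side. The product as drawn carries no formal charges.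

The class is one in which two molecules become one; a single level serves throughout, B3LYP-D3(BJ)/def2-SVP in the gas phase, for geometries and harmonic frequencies too; both reaction energies are taken between the separate, relaxed molecules of the two sides, the reactant side's energy being taken off the product side's. This step's reaction energy is -63.6 kcal/mol in electronic energy and -58.9 kcal/mol with zero-point energy: a correction of +4.7 kcal/mol. The correction is a change in zero-point energy, the energy that every vibration keeps even at absolute zero: two molecules end as one, so free motion has turned into further vibrations, and the product side holds more zero-point energy. Over 22,029 computed steps of every class in which two molecules become one (up to 28 non-hydrogen atoms), the middle one of the corrections is +4.5 kcal/mol; four in five stay between +3.4 kcal/mol and +5.6 kcal/mol; where no class is known, add 4.5 kcal/mol to the electronic reaction energy and keep a margin of 1.1 kcal/mol. That margin comes from the classes counted, most of them cycloadditions, and holds less often outside them. Set apart as this class, 679 counted steps show a median correction of +4.3 kcal/mol, with +3.8 kcal/mol to +4.8 kcal/mol for four in five; this step's own correction lies inside that range. With the class known, add 4.3 kcal/mol to a further step's electronic reaction energy to get the one with zero-point energy, with a margin of 0.5 kcal/mol, as far as that range reaches from the median; neither margin says how accurate a reaction energy is at this level: each measures the spread of the correction. This step by the coarser rule: -59.1 kcal/mol, against -58.9 kcal/mol from the calculation, a gap of 0.2 kcal/mol, inside that rule's margin of 1.1 kcal/mol. Worked with the class's median, -63.6 kcal/mol plus 4.3 kcal/mol comes to -59.3 kcal/mol, 0.4 kcal/mol from the computed -58.9 kcal/mol, inside the class's margin of 0.5 kcal/mol; the nearer estimate is the coarser one. A basis as small as def2-SVP describes oxidised sulfur poorly. On the same geometries the more reliable ωB97M-V/def2-TZVP gives this step an electronic reaction energy of -51.9 kcal/mol.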